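In the reaction `C[c:8]1[n:3][cH:11][cH:10][n:4][n:5]1.CCC[CH:7]=[CH2:6]>>CCC[C@H:7]1[C@H:10]2[CH:11]=[N:3][C@:8](C)([N:5]=[N:4]2)[CH2:6]1`, C8 of the azine ring carries a methyl group and lies between the ring nitrogens N3 and N5, whereas C10 carries a hydrogen and lies between N4 and C11. C11 also carries a hydrogen and is bonded to N3. On the alkene, C7 carries a propyl group and a hydrogen, and C6 is a methylene end with two hydrogens. The azine ring is six-membered and contains three nitrogen atoms, N3, N4 and N5, of which N4 and N5 are bonded to each other. C8 and C10 stand opposite each other in that ring: one path between them runs through N3 and C11, the other through N5 and N4. As drawn, from left to right, this step is a Diels-Alder reaction of an azine with an alkene.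

Two new bonds form in this step, C8-C6 and C10-C7, and no bond breaks. The methylene end C6 becomes attached to the methyl-bearing carbon C8, and the propyl-bearing carbon C7 becomes attached to C10. C6-C7 drops to a single bond. Within the azine ring, C8-N5, N4-C10, C8-N3 and C11-C10 each drop to a single bond. N5-N4 rises to a double bond, and N3-C11 rises to a double bond. In the product, C8 and C10 are the two bridgeheads of a bicyclic skeleton, joined by three two-atom bridges: C6 and C7, N3 and C11, and N5 and N4. C8 is now bonded to its methyl group, N3, N5 and C6, and it has no hydrogen. C10 is bonded to its hydrogen, N4, C11 and C7. The propyl group stays on C7, next to the bridgehead C10, and the methylene group C6 stands next to the bridgehead C8. All three nitrogen atoms remain in the product, which contains every atom of both reactants. The product is drawn with a defined configuration at C7, C8 and C10.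

How far a bond has come means the share that it has made of its change in Wiberg bond order between the path's two ends; energies are electronic, at B3LYP-D3(BJ)/def2-SVP, in the gas phase, counted from the complex of the two partners. The barrier comes to 21.3 kcal/mol, the reaction energy to -9.0 kcal/mol. The saddle point has C8-C6 at 2.10 Å (bond order 0.41) and C10-C7 at 2.14 Å (bond order 0.39). On the mean the two forming bonds have come 43% of their way at the saddle point; the 210 steps of its class computed alike show a median of 42%, eight of ten between 39% and 44%: this step lies at the upper edge of that span, within a point of its end. These steps split at their median reaction energy, -7.0 kcal/mol: the more downhill half has its saddle points at a median of 41%, the other half at 43%: in this class the bonds have come less far at the saddle points of the more downhill steps; this step is of the more downhill half. Beside two other classes computed alike, from the most downhill on, each with its median reaction energy and the median of how far the bonds have come at its saddle points: 123 steps of the kind a 1,3-dipolar cycloaddition of an azomethine ylide to an alkyne: -67.2 kcal/mol, 21%; 36 steps of the kind a transfer of two hydrogens from an amine borane to an imine: -19.1 kcal/mol, 38%; this step's own class, 210 steps: -7.0 kcal/mol, 42%. Within 3 points of the median of this step's class: there lie eight of ten or more of its steps, and so much a next step of the class has to allow for; less far the more downhill that next step is. For steps of this kind the more reliable ωB97M-V/def2-TZVP puts the reaction energy about 6 kcal/mol lower than B3LYP-D3(BJ)/def2-SVP does, which would make it about -15 kcal/mol for this step. At ωB97M-V/def2-TZVP the median reaction energy for this step's class would be about -13 kcal/mol in place of -7.0 kcal/mol.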